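Which bonds have to be made and broken in `C/[CH:1]=[CH:9]/[CH:8]=[CH:2]/Cl.Fc1cccc([CH:4]=[O:6])c1>>C[C@@H:1]1[CH:9]=[CH:8][C@H:2](Cl)[O:6][C@H:4]1c1cccc(F)c1`? C1-C4 forms. C2-O6 forms. No pair of atoms comes apart. C4-O6 drops to a single bond. C1-C9 and C8-C2 each drop to a single bond. C9-C8 rises to a double bond.

I check the substituents. C1 carries the methyl group. C2 carries the chlorine. C4 carries the fluorinated benzene ring. The product holds a six-membered ring, made of C1, C9, C8, C2, O6 and C4.

As drawn, from left to right, this step is a hetero-Diels-Alder reaction of a diene with a heterodienophile.

At the saddle point the reacting atoms form a ring of six atoms, and the shape is exo. I take that saddle point and the minima on both sides as optimised at B3LYP-D3(BJ)/def2-SVP. Every other level is a single point on those geometries. So my questions are plain. How high is the barrier at the geometry's own level? What does each other level give? And what becomes of the reaction energy?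

I need the convention now: unless something else is named, an energy here is an electronic energy at B3LYP-D3(BJ)/def2-SVP in the gas phase and a barrier is counted from the separated molecules. The geometry's own level shows a barrier that comes to 22.2 kcal/mol above the separated molecules, in electronic energy at B3LYP-D3(BJ)/def2-SVP in the gas phase.

I change one name at a time. I keep the basis set and change the functional, and on those geometries I find a barrier that comes to 32.8 kcal/mol above the separated molecules, in electronic energy at B3LYP/def2-SVP//B3LYP-D3(BJ)/def2-SVP in the gas phase. A second functional on that basis set brings a barrier that comes to 25.7 kcal/mol above the separated molecules, in electronic energy at ωB97X-D/def2-SVP//B3LYP-D3(BJ)/def2-SVP in the gas phase. Then I go back to the geometry's own functional and change the basis set, and I read a barrier that comes to 21.9 kcal/mol above the separated molecules, in electronic energy at B3LYP-D3(BJ)/6-31G(d)//B3LYP-D3(BJ)/def2-SVP in the gas phase.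

The two ends of the step come next. The geometry's own level has a -25.9 kcal/mol reaction energy between the separate, relaxed molecules of the two sides, in electronic energy at B3LYP-D3(BJ)/def2-SVP in the gas phase. In the same order, on those geometries, I start with a -16.5 kcal/mol reaction energy between the separate, relaxed molecules of the two sides, in electronic energy at B3LYP/def2-SVP//B3LYP-D3(BJ)/def2-SVP in the gas phase. The second functional brings a -31.5 kcal/mol reaction energy between the separate, relaxed molecules of the two sides, in electronic energy at ωB97X-D/def2-SVP//B3LYP-D3(BJ)/def2-SVP in the gas phase. The other basis set brings a -26.0 kcal/mol reaction energy between the separate, relaxed molecules of the two sides, in electronic energy at B3LYP-D3(BJ)/6-31G(d)//B3LYP-D3(BJ)/def2-SVP in the gas phase.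

Now I set each barrier against the geometry's own level. What does the dispersion term do? At B3LYP-D3(BJ)/def2-SVP, in electronic energy, the D3(BJ) dispersion term lowers the barrier, counted from the separated molecules, by 10.6 kcal/mol. I move on to the second functional. From B3LYP-D3(BJ)/def2-SVP to ωB97X-D/def2-SVP//B3LYP-D3(BJ)/def2-SVP the barrier, counted from the separated molecules, rises by 3.5 kcal/mol; both barriers are in electronic energy in the gas phase. The basis set remains. From B3LYP-D3(BJ)/def2-SVP to B3LYP-D3(BJ)/6-31G(d)//B3LYP-D3(BJ)/def2-SVP the barrier, counted from the separated molecules, moves by 0.3 kcal/mol: the two values count as about the same; both barriers are in electronic energy in the gas phase.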